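I start at the reactant end, with all five ring bonds in place. The reaction as drawn is `COC(=O)[c:7]1[n:6][n:8][n:9](-c2ccc(C(C)=O)cc2)[n:3]1>>COC(=O)[C:7]#[N+:3][N-:9]c1ccc(C(C)=O)cc1.[N:6]#[N:8]`. As drawn, from left to right, this step is a loss of dinitrogen from a 2,5-disubstituted tetrazole to a nitrile imine.

I read the left side. The ring has five atoms: C7, N6, N8, N9 and N3. C7 carries the methyl ester group. N9 carries the benzene ring with its acetyl group. I walk round the ring. C7 is bonded to N6 and to N3. N6 is bonded to N8. N8 is bonded to N9. N9 is bonded to N3.

Now the right side. N6 and N8 stand apart as dinitrogen. The other product keeps the ester group on C7 and the benzene ring on N9. Its chain runs C7, N3, N9. C7 and N3 share a triple bond as drawn. N3 bears a plus charge and N9 a minus charge. So two bonds must break: C7-N6 and N9-N8. The ester group and the benzene ring stay as drawn. I commit to watching those two bonds along the path.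

Energies are given in electronic energy at B3LYP-D3(BJ)/def2-SVP in the gas phase, unless something else is named, and a barrier is counted from the minimum at the reactant end of the path. The bond orders are of Wiberg's kind, in the IAO basis and the charges are IAO charges. I look at C7-N6 and N9-N8 here. At 2% of the stretch of the path in which the bonds change the electronic energy at B3LYP-D3(BJ)/def2-SVP in the gas phase is 10.1 kcal/mol above the minimum at the reactant end of the path, with C7-N6 at 1.37 Å (bond order 1.28), N9-N8 at 1.47 Å (1.11).

Where does the transition state lie? The transition state comes at 71% of the stretch of the path in which the bonds change. Is it early or late? Judged by how far the bond changes have come at the transition state, 73% on average (under 40% early, over 60% late), the transition state is late; the per cent of the stretch says where it lies on the way, which is another measure. How high does it stand? The calculation gives a barrier in electronic energy above the minimum at the reactant end of the path at B3LYP-D3(BJ)/def2-SVP in the gas phase that comes to 34.3 kcal/mol. Computed beside it stands a barrier in electronic energy above the minimum at the reactant end of the path at ωB97M-V/def2-TZVP//B3LYP-D3(BJ)/def2-SVP in the gas phase that comes to 43.5 kcal/mol.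

Do C7-N6 and N9-N8 change together or one after the other? Along the path C7-N6 lags behind N9-N8. I take the two bonds one at a time. N9-N8 is half changed at 24% of the stretch of the path in which the bonds change. C7-N6 is half changed at 66% of that stretch. The path runs in two stages through a single transition state, with no minimum between them.

I look at C7-N6 and N9-N8 again. At 99% of the stretch of the path in which the bonds change the electronic energy at B3LYP-D3(BJ)/def2-SVP in the gas phase is 24.2 kcal/mol above the minimum at the reactant end of the path, with C7-N6 at 2.37 Å (bond order 0.08), N9-N8 at 2.55 Å (0.06). The point at 99% of that stretch is not the path's end: its energy stands 10.7 kcal/mol above the minimum at the product end of the path. For the whole step, the calculation finds a 13.5 kcal/mol reaction energy in electronic energy between the minima at the two ends of the path at B3LYP-D3(BJ)/def2-SVP in the gas phase.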